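`CC(=O)[C:2]#[N+:4][O-:3].C[C:1](C(F)F)=[O:9]`

The ring of atoms in which the bonds change has five members, C2, N4, O3, C1 and O9, and the drawn reaction shows how they meet: `CC(=O)[C:2]#[N+:4][O-:3].C[C:1](C(F)F)=[O:9]>>CC(=O)[C:2]1=[N:4][O:3][C@@:1](C)(C(F)F)[O:9]1`. As drawn, from left to right, this step is a 1,3-dipolar cycloaddition of a nitrile oxide to a carbonyl group. Partner A is `CC(=O)[C:2]#[N+:4][O-:3]`, which bears C2, O3 and N4, and partner B is `C[C:1](=[O:9])C(F)F`, which bears C1 and O9.

Two bonds have to form, C2-O9 and O3-C1, and they close the ring. In the drawing, O9-C1 drops to a single bond and C2-N4 drops to a double bond. The product carries no formal charge on N4 or O3. C2 bears an acetyl group, and C1 bears a methyl group and a difluoromethyl group. In the product, C1 is a ring carbon bonded to both O3 and O9. Which of the two new bonds has come further at the saddle point, and where on the path does that point lie?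

The saddle point, with a single imaginary frequency of 393i cm-1, shows lengths of 1.96 Å for C2-O9 and 2.12 Å for O3-C1 at the transition state. In what comes next, by bond order is meant the Wiberg bond order in the IAO basis, by charge the IAO charge, at B3LYP-D3(BJ)/def2-SVP. The bond order of C2-O9 at the transition state, 0.31, and that of O3-C1, 0.28, are about the same. C2-O9 and O3-C1 are about equally far along at the transition state, and on average the two forming bonds stand at 30% of their change in bond order at the transition state. The three remaining ring bonds show C2-N4 with a bond order of 2.08, O9-C1 with a bond order of 1.54 and N4-O3 with a bond order of 1.37. This is an early transition state, and the path runs in one stage.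

Which pairing of frontier orbitals lies closer in energy? The gap from the HOMO of partner A to the LUMO of partner B at B3LYP-D3(BJ)/def2-SVP, 6.2 eV, is larger than the gap from the HOMO of partner B to the LUMO of partner A at B3LYP-D3(BJ)/def2-SVP, 5.2 eV.

Now the energies. Unless the sentence names something else, read every energy as electronic energy at ωB97X-D/def2-TZVP on geometries from B3LYP-D3(BJ)/def2-SVP in the gas phase and every barrier as measured from the complex of the two partners. How high is the climb? The calculation puts it at a 19.6 kcal/mol barrier in electronic energy above the complex of the two partners at ωB97X-D/def2-TZVP//B3LYP-D3(BJ)/def2-SVP in the gas phase. What does it cost to bend each partner into shape? The electronic distortion energy of partner B at B3LYP-D3(BJ)/def2-SVP in the gas phase, 6.1 kcal/mol, is smaller than that of partner A, 23.9 kcal/mol. The 23.9 kcal/mol of electronic energy to distort partner A, the 6.1 kcal/mol of electronic energy to distort partner B and the electronic interaction energy of -22.5 kcal/mol between them add up to the barrier of 7.5 kcal/mol in electronic energy above the separated molecules at B3LYP-D3(BJ)/def2-SVP in the gas phase. Where does the step end? Across the whole path, the calculation finds a reaction energy that comes to -27.6 kcal/mol in electronic energy between the minima at the two ends of the path at ωB97X-D/def2-TZVP//B3LYP-D3(BJ)/def2-SVP in the gas phase.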